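The step is drawn as follows: `O=C1CSc2cc[c:3]([Br:2])cc2N1C[C@@H]1CCCO1.[Cu:4]<-1(<-[n]2c(-c3cccc[n]13)cccc2)[N:1]1C(=O)CCC1>>[Cu:4]<-1(<-[n]2c(-c3cccc[n]13)cccc2)([N:1]1C(CCC1)=O)([Br:2])[c:3]1cc2N(C(=O)CSc2cc1)C[C@@H]1CCCO1`. The walk begins at the five-membered oxygen ring, whose carbon next to oxygen is a stereocentre and carries a methylene carbon. That methylene leads to the lactam nitrogen of a six-membered ring, which also holds a carbonyl carbon, a second methylene carbon and a sulfur atom. This ring is fused to a benzene ring, where C3 carries Br2, para to the carbon bearing sulfur and meta to the carbon bearing the lactam nitrogen. Across from this molecule stands the metal. In the starting complex Cu4 bears bipyridine and a deprotonated pyrrolidinone. The step is the cleavage of an aryl-halogen bond at a neutral copper complex, an oxidative addition. By the drawing, Cu4-C3 and Cu4-Br2 form, and C3-Br2 breaks. Energies and geometries were taken from a neural network potential named OrbMol v2. The two molecules make up one complex at the start, and the aryl halide is not yet bound to Cu4 at the start, and its approach is part of the climb. The complex was taken as a singlet throughout.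

The forecaster was given the drawing, the kind of step, the method and a note on the starting form, but no number. The forecaster began at Cu4, a neutral, electron-rich, filled-shell centre with good donors around it, yet it judged oxidation costly for copper, whose high effective nuclear charge resists the change far more than palladium or nickel would. It therefore looked for a high barrier and an uphill step. The amidate seemed the chief help, as N1 pushed charge onto Cu4 and stabilised the oxidised metal, while bipyridine offered a rigid chelate with some acceptance. The forecaster judged the crowded complex after the step, however, to be poorly shaped for this copper centre. On the arene, sulfur para to C3 appeared to make that carbon a little less electrophilic, the bromide seemed only mildly activated, and the oxygen-ring arm looked too remote to do anything beyond weak contacts. The forecaster also reasoned that dispersion stabilisation before the step would be lost on reorganisation, and that the gas phase offered no relief for the charge building on Br2. As the step ran uphill, it expected a late saddle point, with Cu4-C3 almost formed and C3-Br2 well stretched.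

OrbMol v2 was fitted to ωB97M-V/def2-TZVPD, and a small network trained at this level on similar steps corrected the electronic energies. The electronic energies hold no zero-point energy. The zero is the starting minimum, with gas-phase electronic energy. This step has a barrier of 23.8 kcal/mol. The start is one located arrangement of the partners, in one conformer, which need not be the lowest. For the barrier the guess stood at 31.0 kcal/mol, 7.2 kcal/mol too high. The step ends 18.5 kcal/mol above its start, and the end complex faces a return barrier of 5.3 kcal/mol. For end minus start the guess was 15.0 kcal/mol, 3.5 kcal/mol too low.

The breaking bond comes first among the distances. C3-Br2 moves from 1.90 Å through 2.26 Å at the transition state to 2.93 Å. The guess of 2.25 Å for C3-Br2 at the saddle point came out 0.01 Å too short. The forming bonds follow. Cu4-C3 is 2.03 Å at the saddle point and 1.90 Å after the step. The forecast of 1.97 Å for Cu4-C3 at the saddle ended up 0.06 Å too short. Cu4-Br2 is 2.36 Å at the saddle and 2.31 Å after the step. The amidate link and the angles at Cu4 complete the picture. Cu4-N1 passes from 1.96 Å at the saddle point to 1.89 Å after the step. The angle C3-Cu4-Br2 is 61° in the transition structure and 88° after the step, and the angle N1-Cu4-C3 is 94° at the saddle and 83° after the step. One nitrogen of the chelating ligand is held only loosely by copper once this step has ended.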